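I start with what the forecaster had in front of it. It saw the two drawn molecules, the list of bonds that change, the exo shape of the approach, and the question. It saw no energy, no length, no bond order.

I lay out the structures for myself. The reaction is `CC(=O)O/[CH:9]=[CH:4]/[CH:8]=[CH2:1].N#C/[CH:7]=[CH:3]/Cl>>CC(=O)O[C@H:9]1[CH:4]=[CH:8][CH2:1][C@H:7](C#N)[C@H:3]1Cl`. To fix the names, partner A is `[CH2:1]=[CH:8]/[CH:4]=[CH:9]/OC(C)=O`, which bears C1, C4, C8 and C9, and partner B is `N#C/[CH:7]=[CH:3]/Cl`, which bears C3 and C7. In partner A, C9 carries the acetoxy group and C1 is a plain methylene end. In partner B, C7 carries the cyano group and C3 carries the chlorine. Two bonds form: C1-C7 forms and C9-C3 forms. That closes a ring of six carbons in the product. The reacting atoms form a ring of six atoms at the saddle point as well.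

Now the forecaster's line of thought. The forecaster reasoned that the oxygen on C9 pushes electron density toward C1. It reasoned that the cyano group makes C3 the electrophilic carbon of partner B. Here C1 meets C7, so the forecaster judged the two polarizations to be poorly paired. It expected C1-C7 to be the shorter contact, since C1 bears no substituent. It expected C9-C3 to be the longer contact, since both of its carbons bear a group and their charges would pair weakly. From the poor pairing the forecaster concluded that the barrier should be on the high side for such a pair of reactants. It thought that bringing two molecules together would add an entropic cost to the free energy. The partial bonds should be clearly there yet longer than single bonds, so the forecaster pictured a central transition state.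

I go to the geometry. I take the unsubstituted end. The optimised saddle point has C1-C7 at 2.29 Å at the transition state. On that length, the forecast of 2.18 Å for C1-C7 was 0.11 Å too short, which counts as a hit. Then the substituted end. There I find C9-C3 at 2.20 Å. The forecast of 2.36 Å for C9-C3 was 0.16 Å too long. Side by side, C1-C7 at the transition state, 2.29 Å, is longer than C9-C3, 2.20 Å. The forecaster's guess that C1-C7 would be the shorter contact and C9-C3 the longer does not hold.

Is this really one saddle point of one motion? The structure carries a single imaginary frequency of 511i cm-1, and the path has a single stage.

Next question: how high is it? I need a convention for the energies: barriers are counted from the separated molecules; unless something else is named they are given in free energy (harmonic, 1 M), in the gas phase, at ωB97X-D/def2-TZVP//B3LYP-D3(BJ)/def2-SVP. I look at the cost of bending each partner into shape. In the calculation, the electronic distortion energy of partner B at B3LYP-D3(BJ)/def2-SVP in the gas phase, 12.2 kcal/mol, is smaller than that of partner A, 19.9 kcal/mol. Against this stands an electronic interaction energy of -19.2 kcal/mol between the two distorted partners at the transition state at B3LYP-D3(BJ)/def2-SVP in the gas phase. The simpler count is a barrier in electronic energy above the separated molecules at B3LYP-D3(BJ)/def2-SVP in the gas phase that comes to 12.8 kcal/mol. Then the quantity that was asked for. The climb comes out as a barrier in free energy (harmonic, 1 M) above the separated molecules at ωB97X-D/def2-TZVP//B3LYP-D3(BJ)/def2-SVP in the gas phase that comes to 34.6 kcal/mol. For this height, the blind forecast of 28.5 kcal/mol for the barrier in free energy (harmonic, 1 M) above the separated molecules at ωB97X-D/def2-TZVP//B3LYP-D3(BJ)/def2-SVP in the gas phase was 6.1 kcal/mol too low.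

What lies beyond the top? The product side ends with a -26.3 kcal/mol reaction energy in free energy (harmonic, 1 M) between the separate, relaxed molecules of the two sides at ωB97X-D/def2-TZVP//B3LYP-D3(BJ)/def2-SVP in the gas phase.

The remaining question: how far along are the new bonds at the top? I fix the terms once: the charges are IAO charges and the bond orders are of Wiberg's kind, in the IAO basis, at B3LYP-D3(BJ)/def2-SVP. For the pair of new bonds, the bond order of C1-C7 at the transition state, 0.33, and that of C9-C3, 0.36, are about the same. Counted as progress, on average the two forming bonds stand at 36% of their change in bond order at the transition state. I also note a synchronicity of 0.96 at the transition state. As to where the saddle point sits on the path, the blind forecast that the transition state would be central does not hold: the saddle point is early.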